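Start with what is beyond dispute. Both paths begin from the same two molecules, the ring `O=c1o[cH:5][cH:1][cH:4][cH:3]1` and the alkyne `C1CC1[C:8]#[CH:9]`. In the ring, C3 is bonded to the carbonyl carbon and C5 to the ring oxygen, and C4 and C1 link these two atoms. In the alkyne, C8 bears the cyclopropyl group and C9 bears a hydrogen. On both paths two new carbon-carbon bonds form, one at C3 and one at C5. In the drawn products C4-C1 rises to a double bond, C3-C4 drops to a single bond, and C1-C5 drops to a single bond too. C8-C9 is drawn as a triple bond among the reactants and as a double bond in the products.

What, then, is the fork? It lies in which alkyne carbon goes to which ring carbon. One path is drawn as `O=c1o[cH:5][cH:1][cH:4][cH:3]1.C1CC1[C:8]#[CH:9]>>O=C1O[C@@H:5]2[CH:1]=[CH:4][C@H:3]1[C:8](C1CC1)=[CH:9]2`: C3-C8 and C5-C9 form, and the product `O=C1O[C@@H]2C=C[C@H]1C(C1CC1)=C2` has the carbon with the cyclopropyl group at the ring-carbonyl end. The other is drawn as `O=c1o[cH:5][cH:1][cH:4][cH:3]1.C1CC1[C:8]#[CH:9]>>O=C1O[C@@H:5]2[CH:1]=[CH:4][C@H:3]1[CH:9]=[C:8]2C1CC1`: C3-C9 and C5-C8 form, and the product `O=C1O[C@@H]2C=C[C@H]1C=C2C1CC1` has that carbon at the ring-oxygen end. Call these the ring-carbonyl path and the ring-oxygen path.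

The drawings leave several things open. How far apart are the reacting carbons at each transition state? How high is each barrier? Is the gap between the barriers large enough to name one path?

One convention comes in here for all that concerns bonds and atoms: the bond orders are of Wiberg's kind, in the IAO basis and the charges are IAO charges, at B3LYP-D3(BJ)/def2-SVP. Take the ring-carbonyl path and ask what separates the two pairs of atoms on their way to bonding. C3-C8 at the transition state of the substituted carbon at ring-carbonyl end path, 2.38 Å, is longer than C5-C9, 2.09 Å. Now the same question for the ring-oxygen path. C3-C9 at the transition state of the substituted carbon at ring-oxygen end path, 2.20 Å, and C5-C8, 2.23 Å, are about the same. How do those two bonds stand against each other? C3-C9 and C5-C8 are about equally far along at the transition state of the substituted carbon at ring-oxygen end path. And where do the two saddle points stand on their paths? The transition state is early in both paths.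

Now the heights, and with them the terms on which they are stated: unless something else is named, an energy here is an electronic energy at ωB97M-V/def2-TZVP on geometries from B3LYP-D3(BJ)/def2-SVP in the gas phase, and a barrier is counted from the separated molecules. How high does each path go from the common zero? The barrier in electronic energy above the separated molecules at ωB97M-V/def2-TZVP//B3LYP-D3(BJ)/def2-SVP in the gas phase on the substituted carbon at ring-carbonyl end path, 23.5 kcal/mol, and that on the substituted carbon at ring-oxygen end path, 23.8 kcal/mol, are about the same. How much does the difference between those two figures weigh? The barrier in electronic energy above the separated molecules at ωB97M-V/def2-TZVP//B3LYP-D3(BJ)/def2-SVP in the gas phase of the substituted carbon at ring-oxygen end path and that of the substituted carbon at ring-carbonyl end path lie 0.3 kcal/mol apart, which counts as about the same. May one path be named on that basis? The substituted carbon at ring-carbonyl end path and the substituted carbon at ring-oxygen end path lie too close to name a winner.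

The two products have energies of their own, and these need checking as well. The reaction energy in electronic energy between the separate, relaxed molecules of the two sides at ωB97M-V/def2-TZVP//B3LYP-D3(BJ)/def2-SVP in the gas phase on the substituted carbon at ring-oxygen end path, -38.5 kcal/mol, is higher than that on the substituted carbon at ring-carbonyl end path, -39.6 kcal/mol.

What differs at the saddle points beyond the distances? For the ring atoms, the two paths are about the same in the charge on C3 and the charge on C5, all at the transition state. The alkyne carbons remain to be checked. The calculation puts 0.01 e on C8 at the transition state of the substituted carbon at ring-carbonyl end path, beside -0.23 e on C9. The other saddle point has -0.21 e on C9 at the transition state of the substituted carbon at ring-oxygen end path, beside -0.03 e on C8.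

One check is left: what do the barriers look like on the method that produced the geometries? The barrier in electronic energy above the separated molecules at B3LYP-D3(BJ)/def2-SVP in the gas phase on the substituted carbon at ring-carbonyl end path, 19.6 kcal/mol, and that on the substituted carbon at ring-oxygen end path, 20.1 kcal/mol, are about the same.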